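The bonds to be made and broken carry their atom labels in this drawing: `C=C[C:4]#[N+:6][O-:7].COc1ccc(S(=O)(=O)[C:1]#[N:5])cc1>>C=C[c:4]1[n:6][o:7][c:1](S(=O)(=O)c2ccc(OC)cc2)[n:5]1`. As drawn, from left to right, this step is a 1,3-dipolar cycloaddition of a nitrile oxide to a cyano group.

Two bonds form, C4-N5 and O7-C1. The left side holds two molecules. One of them, `C=C[C:4]#[N+:6][O-:7]`, is a short open chain: a vinyl group on C4, a triple bond from C4 to N6, and a bond from N6 to O7. N6 carries a positive formal charge and O7 a negative one. The other molecule, `COc1ccc(S(=O)(=O)[C:1]#[N:5])cc1`, has its cyano group on a sulfonyl sulfur: C1 is bonded to that sulfur and joined to N5 by a triple bond. The sulfur is also bonded to a benzene ring, and a methoxy group stands opposite the sulfur on that ring.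

The right side holds one molecule, `C=C[c:4]1[n:6][o:7][c:1](S(=O)(=O)c2ccc(OC)cc2)[n:5]1`. Its new ring has five atoms, running C4, N6, O7, C1, N5 and back to C4: two carbons, two nitrogens and one oxygen. The new C4-N5 bond joins the nitrile oxide carbon to the cyano nitrogen, and the new O7-C1 bond joins the nitrile oxide oxygen to the cyano carbon. No bond breaks outright. The triple bond C4-N6 is a double bond of the ring as usually drawn, and the triple bond N5-C1 is likewise a double bond of the ring. The product has no formal charges. On the ring, C4 bears the vinyl group and C1 bears the sulfonyl sulfur.

The comparison is of electronic energies in the gas phase; the two levels differ in how the energy is computed, not in the structures: the geometries are those of B3LYP-D3(BJ)/def2-SVP; a reaction energy is the difference between the separate, relaxed molecules of the two sides. This step's reaction energy reads -57.6 kcal/mol at B3LYP-D3(BJ)/def2-SVP and -62.0 kcal/mol at ωB97M-V/def2-TZVP: the reaction energy shifts by -4.4 kcal/mol. Within the class, over 67 counted steps, the shift has its median at -4.7 kcal/mol; -5.3 kcal/mol to -3.6 kcal/mol holds eight of ten; this step, not one of those counted, lies inside that span. For a further step of this class, take 4.7 kcal/mol off the value at B3LYP-D3(BJ)/def2-SVP, and the result estimates that step's reaction energy at ωB97M-V/def2-TZVP, usually to within 1.1 kcal/mol (how far that span reaches from its median); such a margin covers the move from one level to the other and says nothing of the error left at the second. Worked on this step, -57.6 kcal/mol less 4.7 kcal/mol makes -62.3 kcal/mol; at ωB97M-V/def2-TZVP the calculation gives -62.0 kcal/mol; the two values lie 0.3 kcal/mol apart, inside the margin; if the 4.7 kcal/mol is left out, the gap comes to 4.4 kcal/mol.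

How often such an estimate holds was counted on some computed cases of the class; for further cases it may hold less often.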